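In `C[N+:3](C)([CH2-:5])[CH2:9][CH2:4]C#N` the positively charged nitrogen N3 carries two methyl groups, the negatively charged methylene carbon C5 and the methylene carbon C9. C9 is joined to C4, which bears the cyano group and the hydrogen H4. The reaction as drawn is `C[N+:3](C)([CH2-:5])[CH2:9][CH2:4]C#N>>C[N:3](C)[CH3:5].N#C[CH:4]=[CH2:9]`. H4-C5 forms, while H4-C4 breaks and C9-N3 breaks. C4-C9 rises to a double bond, and the two products are `CN(C)C` and `C=CC#N`.

The step drawn here, read from left to right, is an alpha',beta elimination of a free ammonium ylide over five centres, the ylide carbon taking the beta hydrogen, giving an alkene and a tertiary amine.

The forecaster reasoned that the cyano group made H4 acidic and that C5 lay within reach of it. The forecaster judged that the ylide carbon would be a very strong base. A conjugated product alkene should also ease the climb. The forecaster expected some barrier all the same because two bonds would be partly broken in one step. The forecaster reasoned that two closed-shell neutral molecules would replace a charge-separated ylide. It expected a release of energy because that charge separation would vanish and a conjugated double bond would appear.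

For the numbers that follow, unless something else is named, an energy here is an electronic energy at ωB97M-V/def2-TZVP on geometries from B3LYP-D3(BJ)/def2-SVP in the gas phase, and a barrier is counted from the reactant at its lowest located minimum. The calculation finds a 9.3 kcal/mol barrier in electronic energy above the reactant at its lowest located minimum at ωB97M-V/def2-TZVP//B3LYP-D3(BJ)/def2-SVP in the gas phase for this saddle point. As for the barrier, the blind forecast of 10.0 kcal/mol for the barrier in electronic energy above the reactant at its lowest located minimum at ωB97M-V/def2-TZVP//B3LYP-D3(BJ)/def2-SVP in the gas phase came out 0.7 kcal/mol too high, which counts as a hit.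

The bare electronic energy is only the first kind of energy on which this saddle point can be placed. Zero-point energy is the vibrational energy that a molecule retains even at absolute zero. Including it gives a 7.7 kcal/mol barrier in electronic energy with zero-point energy above the reactant at its lowest located minimum at ωB97M-V/def2-TZVP//B3LYP-D3(BJ)/def2-SVP in the gas phase. Enthalpy comes next, with a 7.7 kcal/mol barrier in enthalpy above the reactant at its lowest located minimum at ωB97M-V/def2-TZVP//B3LYP-D3(BJ)/def2-SVP in the gas phase. Free energy then brings a 7.7 kcal/mol barrier in free energy (harmonic, 1 atm) above the reactant at its lowest located minimum at ωB97M-V/def2-TZVP//B3LYP-D3(BJ)/def2-SVP in the gas phase. Going from electronic energy to free energy (harmonic, 1 atm) at B3LYP-D3(BJ)/def2-SVP in the gas phase lowers the barrier, counted from the reactant at its lowest located minimum, by 1.6 kcal/mol. Treating the low modes separately gives a 7.7 kcal/mol barrier in free energy (low modes after Grimme, 1 atm) above the reactant at its lowest located minimum at ωB97M-V/def2-TZVP//B3LYP-D3(BJ)/def2-SVP in the gas phase. Changing the standard state gives a 7.7 kcal/mol barrier in free energy (harmonic, 1 M) above the reactant at its lowest located minimum at ωB97M-V/def2-TZVP//B3LYP-D3(BJ)/def2-SVP in the gas phase. With both changes the calculation arrives at a 7.7 kcal/mol barrier in free energy (low modes after Grimme, 1 M) above the reactant at its lowest located minimum at ωB97M-V/def2-TZVP//B3LYP-D3(BJ)/def2-SVP in the gas phase.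

The same saddle point can also be counted from the minimum at the reactant end of the path, which gives a 9.3 kcal/mol barrier in electronic energy above the minimum at the reactant end of the path at ωB97M-V/def2-TZVP//B3LYP-D3(BJ)/def2-SVP in the gas phase.

Where the step leads comes last. The step has a reaction energy in electronic energy between the minima at the two ends of the path at B3LYP-D3(BJ)/def2-SVP in the gas phase that comes to -46.7 kcal/mol. It also has a reaction energy in electronic energy between the minima at the two ends of the path at ωB97M-V/def2-TZVP//B3LYP-D3(BJ)/def2-SVP in the gas phase that comes to -41.0 kcal/mol. The products and reactant show a reaction energy in electronic energy between the separate, relaxed molecules of the two sides at ωB97M-V/def2-TZVP//B3LYP-D3(BJ)/def2-SVP in the gas phase that comes to -37.5 kcal/mol. Concerning the reaction energy, the blind forecast of -48.0 kcal/mol for the reaction energy in electronic energy between the separate, relaxed molecules of the two sides at ωB97M-V/def2-TZVP//B3LYP-D3(BJ)/def2-SVP in the gas phase came out 10.5 kcal/mol too low.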